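`c1ccc(C[N:9]=[N+:1]=[N-:8])cc1.FC(F)(F)[C:6]#[CH:5]>>FC(F)(F)[c:6]1[n:9](Cc2ccccc2)[n:1][n:8][cH:5]1`

`CC(C)(C)[N:9]=[N+:1]=[N-:8].FC(F)(F)[C:6]#[CH:5]>>CC(C)(C)[n:9]1[n:1][n:8][cH:5][c:6]1C(F)(F)F`

One class holds both reactions shown: taken from left to right as drawn, either one is a 1,3-dipolar cycloaddition of an azide to an alkyne.

Both reactions start from the same alkyne on the left-hand side: its triple bond joins C6 and C5, C5 carries a hydrogen atom, and C6 carries the trifluoromethyl group. The partner in each is an azide, a chain of the three nitrogen atoms N9, N1 and N8, drawn with a formal positive charge on N1 and a formal negative charge on N8. The right-hand side of each reaction is one molecule, a triazole: a five-membered ring running N9, N1, N8, C5, C6 and back to N9, drawn with no formal charges. The right-hand side has two bonds that the left-hand side lacks, N9-C6 and N8-C5. The triple bond between C6 and C5 is gone, and a ring bond joins those two atoms in its place. One group differs between the two reactions, and it is the group on N9. The benzyl member has a methylene carbon there, which bears a phenyl ring; the tert-butyl member has a carbon bearing three methyl groups. On both sides of each reaction the group sits directly on N9, an atom that gains a bond. On the right-hand side it stands next to C6, on the ring atom neighbouring the one with the trifluoromethyl group.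

The four reaction energies are electronic energies, computed for the gas phase; which member has the lower, that is the more negative, reaction energy is said only for differences above 1.0 kcal/mol; the structures of reactants and products were optimised once, at B3LYP-D3(BJ)/def2-SVP, and both levels use them; both reaction energies are defined alike: the difference between the separate, relaxed molecules of the two sides, with the left-hand side subtracted.

At B3LYP-D3(BJ)/def2-SVP the benzyl member shows a reaction energy of -81.0 kcal/mol, the tert-butyl member one of -76.4 kcal/mol: the benzyl member is lower in reaction energy by 4.6 kcal/mol.

At ωB97M-V/def2-TZVP the reaction energy of the benzyl member is -79.6 kcal/mol and that of the tert-butyl member -75.1 kcal/mol; the benzyl member's reaction energy is the lower of the two, by 4.5 kcal/mol.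

The tert-butyl member's reaction energy less the benzyl member's equals the energy of an exchange on paper, in which the tert-butyl member's reaction runs forwards and the benzyl member's backwards.

Between B3LYP-D3(BJ)/def2-SVP and ωB97M-V/def2-TZVP the shifts in reaction energy are +1.4 kcal/mol for the benzyl member, +1.3 kcal/mol for the tert-butyl member; the difference was +4.6 kcal/mol and becomes +4.5 kcal/mol: a change of 0.1 kcal/mol.

Within the class (420 counted pairs from 327 reactions), a pair's difference changes by a median of 0.4 kcal/mol, against 0.6 kcal/mol for a reaction energy alone, both as sizes; in eight pairs out of ten the change is 0.8 kcal/mol or less; a lower member is named at B3LYP-D3(BJ)/def2-SVP in 264 pairs; at ωB97M-V/def2-TZVP that member stays lower in 237, gives way in none, and the call is too close in 27; this pair is part of that count.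

On a further pair from this class, the difference at B3LYP-D3(BJ)/def2-SVP is kept as the estimate at ωB97M-V/def2-TZVP, with 0.8 kcal/mol either way covering eight cases out of ten; the lower member stays the lower in 237 of 264 pairs that can be ranked; the 0.4 kcal/mol of a difference compares with 0.6 kcal/mol for a reaction energy on its own: larger, though not double; whether either level is right in itself, these counts do not say.

Carried over unchanged, this pair's difference would be off by 0.1 kcal/mol, within the 0.8 kcal/mol allowed; the ranking is the same both times: the benzyl member lies lower at B3LYP-D3(BJ)/def2-SVP and at ωB97M-V/def2-TZVP.

How often such an estimate holds was counted on some computed cases of the class; for further cases it may hold less often.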